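`c1ccc(/[CH:1]=[CH:4]/[O:5][CH2:3][C:6]#[CH:9])cc1`

Let us start with what is on the board. A phenyl ring sits on C1, C1 is double-bonded to C4, and C4 carries O5. On the other side of O5 stands the methylene carbon C3, and its neighbour C6 is triple-bonded to the terminal carbon C9. We write the step as drawn: `c1ccc(/[CH:1]=[CH:4]/[O:5][CH2:3][C:6]#[CH:9])cc1>>c1ccc([C@H:1]([CH:9]=[C:6]=[CH2:3])[CH:4]=[O:5])cc1`.

As drawn, from left to right, this step is a propargyl Claisen-type [3,3]-sigmatropic rearrangement to an allene.

Reading across the arrow, C1-C9 forms and O5-C3 breaks. C4-O5 rises to a double bond, C3-C6 rises to a double bond, and C1-C4 drops to a single bond. C6-C9 is a triple bond on the left and a double bond on the right. At the transition state the reacting atoms form a ring of six atoms.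

What should all this cost? The forecaster judged that the phenyl group on C1 should ease the barrier. It expected the propargyl unit to bend into the ring less readily than an allyl unit. It expected the alkyne terminus C9 to be a less willing acceptor. It thought these effects should roughly cancel.

The forecaster reasoned that a carbon-oxygen double bond replacing a carbon-carbon double bond should drive the step forward. It thought the change from alkyne to allene would cost something. It expected a second cost from the lost conjugation between the phenyl ring and the double bond at C1. The forecaster concluded that the step should release energy, but less than the bond exchange alone would.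

Now for numbers, and a word on our bookkeeping: barriers are counted from the reactant at its lowest located minimum; unless something else is named they are given in electronic energy, in the gas phase, at ωB97M-V/def2-TZVP//B3LYP-D3(BJ)/def2-SVP. How high is the climb? The calculation gives a barrier of 30.9 kcal/mol in electronic energy above the reactant at its lowest located minimum at ωB97M-V/def2-TZVP//B3LYP-D3(BJ)/def2-SVP in the gas phase. The blind forecast of 29.0 kcal/mol for the barrier in electronic energy above the reactant at its lowest located minimum at ωB97M-V/def2-TZVP//B3LYP-D3(BJ)/def2-SVP in the gas phase was 1.9 kcal/mol too low, which counts as a hit.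

We can hold the structures still and vary the method. On the geometries optimised at B3LYP-D3(BJ)/def2-SVP, the saddle point's and those of the minima on both sides, the barrier in electronic energy above the reactant at its lowest located minimum in the gas phase comes to 26.6 kcal/mol at B3LYP-D3(BJ)/def2-SVP, 23.8 kcal/mol at B3LYP-D3(BJ)/6-31G(d), 28.4 kcal/mol at PBE0-D3(BJ)/def2-SVP, 32.7 kcal/mol at ωB97X-D/def2-SVP and 30.9 kcal/mol at ωB97M-V/def2-TZVP. Let us take these one at a time. Going from B3LYP-D3(BJ)/def2-SVP to B3LYP-D3(BJ)/6-31G(d)//B3LYP-D3(BJ)/def2-SVP, in electronic energy in the gas phase, lowers the barrier, counted from the reactant at its lowest located minimum, by 2.8 kcal/mol. Next, going from B3LYP-D3(BJ)/def2-SVP to PBE0-D3(BJ)/def2-SVP//B3LYP-D3(BJ)/def2-SVP, in electronic energy in the gas phase, raises the barrier, counted from the reactant at its lowest located minimum, by 1.8 kcal/mol. Then going from B3LYP-D3(BJ)/def2-SVP to ωB97X-D/def2-SVP//B3LYP-D3(BJ)/def2-SVP, in electronic energy in the gas phase, raises the barrier, counted from the reactant at its lowest located minimum, by 6.2 kcal/mol.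

Now the surrounding medium. Going from the gas phase to a conductor-like polarizable continuum model of toluene at B3LYP-D3(BJ)/def2-SVP, in electronic energy, moves the barrier, counted from the reactant at its lowest located minimum, by 0.5 kcal/mol, which counts as about the same. Alongside it, going from the gas phase to the SMD (solvation model based on density) continuum model of toluene at B3LYP-D3(BJ)/def2-SVP, in electronic energy, moves the barrier, counted from the reactant at its lowest located minimum, by 0.2 kcal/mol, which counts as about the same. We turn to the other solvent on our list. Going from the gas phase to a conductor-like polarizable continuum model of acetonitrile at B3LYP-D3(BJ)/def2-SVP, in electronic energy, moves the barrier, counted from the reactant at its lowest located minimum, by 0.9 kcal/mol, which counts as about the same. Beside that, going from the gas phase to the SMD (solvation model based on density) continuum model of acetonitrile at B3LYP-D3(BJ)/def2-SVP, in electronic energy, raises the barrier, counted from the reactant at its lowest located minimum, by 1.1 kcal/mol.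

Where does the step lead? On the right of the board stands the allene with its aldehyde group. For this end of the path the calculation arrives at a reaction energy in electronic energy between the minima at the two ends of the path at ωB97M-V/def2-TZVP//B3LYP-D3(BJ)/def2-SVP in the gas phase that comes to -21.1 kcal/mol. Next to it we write a reaction energy in electronic energy between the minima at the two ends of the path at B3LYP-D3(BJ)/def2-SVP in the gas phase that comes to -20.7 kcal/mol. The last entry is a reaction energy in electronic energy between the separate, relaxed molecules of the two sides at ωB97M-V/def2-TZVP//B3LYP-D3(BJ)/def2-SVP in the gas phase that comes to -20.2 kcal/mol. The blind forecast of -15.0 kcal/mol for the reaction energy in electronic energy between the separate, relaxed molecules of the two sides at ωB97M-V/def2-TZVP//B3LYP-D3(BJ)/def2-SVP in the gas phase was 5.2 kcal/mol too high.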